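I start with what is drawn. The diene is `[CH2:5]=[CH:4]/[CH:7]=[CH:2]/OC(C)=O`. Its chain runs C2, C7, C4, C5. An acetoxy group sits on the end carbon C2, and C5 is a plain methylene end. The partner is `N#C/[CH:3]=[CH:9]/C#N`. It has one cyano group on C3 and one on C9, drawn trans across the double bond. I write the whole change down once: `CC(=O)O/[CH:2]=[CH:7]/[CH:4]=[CH2:5].N#C/[CH:3]=[CH:9]/C#N>>CC(=O)O[C@@H:2]1[CH:7]=[CH:4][CH2:5][C@@H:3](C#N)[C@@H:9]1C#N`.

Now the bonds, one at a time. C5-C3 forms. C2-C9 forms. That makes two new bonds, and they close a ring. C4-C7 rises to a double bond. C5-C4 drops to a single bond. C7-C2 drops to a single bond. C3-C9 drops to a single bond. I count the reacting atoms at the transition state: C2, C7, C4, C5, C3, C9. That is a ring of six atoms. C2 is bonded to C9 in the product, so the acetoxy group and a cyano group land on neighbouring ring atoms.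

Where is the fork, then? Both paths change this same list of bonds, so connectivity cannot separate them. Path 2 ends in `CC(=O)O[C@@H:2]1[CH:7]=[CH:4][CH2:5][C@@H:3](C#N)[C@@H:9]1C#N`. Path 1 ends in `CC(=O)O[C@H:2]1[CH:7]=[CH:4][CH2:5][C@@H:3](C#N)[C@@H:9]1C#N`. I compare the two drawings atom by atom. C3 and C9 have the same configuration in both. C2 is the one stereocentre that differs. That is the whole difference I can read off.

What would one expect from it? The forecaster reasoned that path 2 would put the acetoxy group and the C9 cyano group on the same face of the ring. The forecaster argued that this cyano group would be brought toward the lone pairs of the acetoxy oxygen. The forecaster judged that this contact would be mildly repulsive. It reasoned that path 1 would relieve the repulsion. The forecaster thought that path 1 would also gain from overlap between the C3 cyano group and the inner diene carbons C7 and C4. The forecaster expected that path 1 would have the lower barrier. It guessed a size for the gap too.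

Barriers are counted from the separated molecules; unless something else is named they are given in electronic energy, in the gas phase, at ωB97M-V/def2-TZVP//B3LYP-D3(BJ)/def2-SVP. The blind forecast that path 1 would have the lower barrier does not hold: the barrier in electronic energy above the separated molecules at ωB97M-V/def2-TZVP//B3LYP-D3(BJ)/def2-SVP in the gas phase on path 2, 13.9 kcal/mol, is lower than that on path 1, 15.6 kcal/mol. On the size of the gap, the blind forecast of 1.2 kcal/mol for the gap by which path 1 would lie below the other, both barriers taken in electronic energy above the separated molecules at ωB97M-V/def2-TZVP//B3LYP-D3(BJ)/def2-SVP in the gas phase, came out 2.9 kcal/mol too large.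

I set the two paths side by side and commit to the ordering. The barrier in electronic energy above the separated molecules at ωB97M-V/def2-TZVP//B3LYP-D3(BJ)/def2-SVP in the gas phase of path 2 lies 1.7 kcal/mol below that of path 1. Path 2 is favoured over path 1, of the paths computed.

Next I look inside the two transition states. The bond orders are of Wiberg's kind, in the IAO basis, at B3LYP-D3(BJ)/def2-SVP. Where do they stand on the way from reactants to product? The transition state is early in both paths. How do the two forming bonds compare between the paths? The two paths are about the same in the mean share of their change in bond order that the two forming bonds have made, the share of its change in bond order that C5-C3 has made, the share of its change in bond order that C2-C9 has made and the synchronicity, all at the transition state.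

Then I go on to the far end of each path, the two products that differ at C2. The reaction energy in electronic energy between the separate, relaxed molecules of the two sides at ωB97M-V/def2-TZVP//B3LYP-D3(BJ)/def2-SVP in the gas phase on path 1, -47.7 kcal/mol, and that on path 2, -48.1 kcal/mol, are about the same.

Last, I look at the barriers at the level used for the geometries. The barrier in electronic energy above the separated molecules at B3LYP-D3(BJ)/def2-SVP in the gas phase on path 1, 9.6 kcal/mol, is higher than that on path 2, 8.1 kcal/mol.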